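In `CC(C)[C:9]1=[CH:8][CH2:1][S:2](=O)(=O)[CH2:3][CH:7]=[C:4]1C>>CC(C)/[C:9](=[C:4](\C)[CH:7]=[CH2:3])[CH:8]=[CH2:1].O=[S:2]=O` the bonds to be broken are C3-S2 and C1-S2, and the double bonds to be made are C3-C7, C4-C9 and C8-C1. The step drawn here, read from left to right, is a cheletropic loss of sulfur dioxide from a 2,7-dihydrothiepine 1,1-dioxide to a hexa-1,3,5-triene whose middle double bond is cis along the chain. In the triene that forms, the chain runs cis through the middle double bond, so the two other groups on that bond, one of them a methyl group, stand cis to each other; whether the bond is labelled E or Z depends only on the priority ranks of its groups. The reactant is a seven-membered ring of six carbon atoms and one sulfur atom. S2 carries two oxygen atoms and stands between the methylene carbons C1 and C3. C1 is bonded to C8, and C3 is bonded to C7. The ring double bonds are C9-C8 and C7-C4, and a single bond joins C9 to C4. C9 bears an isopropyl group, C4 bears a methyl group, and C7 and C8 each bear one hydrogen atom. C3-S2 and C1-S2 break, and S2 leaves with its two oxygen atoms as sulfur dioxide. C3-C7 and C8-C1 each rise to a double bond, and C4-C9 rises to a double bond. C9-C8 and C7-C4 each drop to a single bond. In the triene, C1 and C3 are methylene ends, and C9 and C4 each bear a vinyl group. Counted from the reactant at its lowest located minimum: electronic energies, gas phase, geometries from B3LYP-D3(BJ)/def2-SVP throughout. +4.8 kcal/mol: by so much this step's barrier moves from B3LYP-D3(BJ)/def2-SVP, 24.1 kcal/mol, to B3LYP-D3(BJ)/def2-TZVP, 28.9 kcal/mol. Over 109 steps of the class, computed alike, that change has a median of +4.9 kcal/mol; its middle eight tenths run from +4.3 kcal/mol to +5.3 kcal/mol: this step lies inside that span. What carries over to a next step computed alike is the barrier at B3LYP-D3(BJ)/def2-SVP plus the class's median, with an allowance of 0.6 kcal/mol, as an estimate of the barrier at B3LYP-D3(BJ)/def2-TZVP: it held in eight of ten or more of these steps. Taken as it is, this step's barrier at B3LYP-D3(BJ)/def2-SVP misses the one at B3LYP-D3(BJ)/def2-TZVP by 4.8 kcal/mol; adding the median gives 29.0 kcal/mol and leaves 0.1 kcal/mol: within the allowance. This step is itself among the 109 steps counted. This step's barrier is better taken from ωB97M-V/def2-TZVP, which on the same geometries gives 41.4 kcal/mol.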